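Bonds to make and break in `C[C:8]#[C:1]C.FC(F)O[BH:4]OC(F)F>>C/[C:8](=[CH:1]\C)[B:4](OC(F)F)OC(F)F`: C8-B4 forms, C1-H4 forms, B4-H4 breaks. The step drawn here, read from left to right, is a hydroboration of an alkyne by a free monomeric borane, boron and hydrogen adding to one side over four centres. The alkyne is `C[C:8]#[C:1]C`, a chain of four carbons with its triple bond between the two inner ones, C8 and C1. Each of these carbons bears one methyl group and nothing else beyond the triple bond. The borane is `FC(F)O[BH:4]OC(F)F`. Its boron, B4, carries three substituents: the hydrogen H4 and two difluoromethoxy groups, each tied to boron through its oxygen, with two fluorines on the carbon of each group. B4 has three neighbours in all, and both reactants are neutral. C8-C1, a triple bond in the alkyne, is a double bond in the product `C/[CH:1]=[C:8](\C)[B:4](OC(F)F)OC(F)F`. In that product C8 bears B4 and its methyl group, C1 bears the former H4 and its methyl group, and the drawing places the two methyl groups cis across the double bond. Both barriers count from the separated molecules, at B3LYP-D3(BJ)/def2-SVP, with geometries and harmonic frequencies of that level, as ideal gases at 298.15 K and 1 atm each; in this class two molecules meet at the saddle point. From electronic to Gibbs free energy a barrier adds three changes: zero-point energy, thermal enthalpy, and entropy times minus the temperature. For this step the calculation gives 12.1 kcal/mol in electronic energy and 26.6 kcal/mol in free energy: its correction is +14.5 kcal/mol. At the saddle point the two partners travel and tumble as one body; the free motion that is lost shows in the entropy term, +14.4 kcal/mol by itself. 76 steps of the class are counted: their median correction is +13.5 kcal/mol, and four of five run from +10.9 kcal/mol to +14.5 kcal/mol; this step's correction lies at the upper end of that range. The rule to carry over: electronic barrier plus 13.5 kcal/mol gives the barrier in free energy, within 2.6 kcal/mol for at least four in five counted steps. Tried on this step: 12.1 kcal/mol and 13.5 kcal/mol add up to 25.6 kcal/mol; the calculation gives 26.6 kcal/mol: 1.0 kcal/mol off, inside the margin.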